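A: Take `C[C@H:6]1[N:2]=[N:7][CH2:1][CH:8]=[C:9]1C1OCCO1>>C/[CH:6]=[C:9](\C1OCCO1)[CH:8]=[CH2:1].[N:2]#[N:7]`. C6-N2 and C1-N7 break, N7-N2 rises to a triple bond, C6-C9 and C8-C1 rise to double bonds, and C9-C8 drops to a single bond.

B: Which ring opens, and what does it carry?

A: A six-membered ring as drawn: C6, N2, N7, C1, C8 and C9. C6 carries the methyl group, C9 carries a five-membered ring with two oxygens, and C1 is a methylene end.

B: So the two breaking bonds sit on different carbons. What remains of the ring?

A: A chain of four carbons, C1, C8, C9 and C6, with the nitrogen pair gone as its own molecule.

B: And the name of the step?

A: As drawn, from left to right, this step is a retro-Diels-Alder loss of dinitrogen from a 3,6-dihydropyridazine to a diene.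

B: Where do the structures at the saddle point and on either side come from?

A: The saddle point and the minima on both sides were optimised at B3LYP-D3(BJ)/def2-SVP. Every other level here is a single point on those structures.

B: Two questions, then. How high is the barrier at the level of the optimisation, and how far does the number differ at the other levels?

A: One convention comes ahead of the energies: barriers are counted from the reactant at its lowest located minimum; unless something else is named they are given in electronic energy, in the gas phase, at B3LYP-D3(BJ)/def2-SVP. The calculation finds a 9.2 kcal/mol barrier in electronic energy above the reactant at its lowest located minimum at B3LYP-D3(BJ)/def2-SVP in the gas phase.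

B: And between the two sides of the step?

A: The step as a whole has a -27.8 kcal/mol reaction energy in electronic energy between the separate, relaxed molecules of the two sides at B3LYP-D3(BJ)/def2-SVP in the gas phase.

B: Now a single point on the same structures. What does it say?

A: It gives a 12.0 kcal/mol barrier in electronic energy above the reactant at its lowest located minimum at M06-2X/6-31G(d)//B3LYP-D3(BJ)/def2-SVP in the gas phase. For the two sides it has a -27.5 kcal/mol reaction energy in electronic energy between the separate, relaxed molecules of the two sides at M06-2X/6-31G(d)//B3LYP-D3(BJ)/def2-SVP in the gas phase. In electronic energy in the gas phase, the change from B3LYP-D3(BJ)/def2-SVP to M06-2X/6-31G(d)//B3LYP-D3(BJ)/def2-SVP raises the barrier, counted from the reactant at its lowest located minimum, by 2.8 kcal/mol.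

B: And the remaining single point, on those structures once again?

A: This single point comes out with an 11.7 kcal/mol barrier in electronic energy above the reactant at its lowest located minimum at PBE0-D3(BJ)/def2-TZVP//B3LYP-D3(BJ)/def2-SVP in the gas phase. Across the step it shows a -23.8 kcal/mol reaction energy in electronic energy between the separate, relaxed molecules of the two sides at PBE0-D3(BJ)/def2-TZVP//B3LYP-D3(BJ)/def2-SVP in the gas phase. In electronic energy in the gas phase, the change from B3LYP-D3(BJ)/def2-SVP to PBE0-D3(BJ)/def2-TZVP//B3LYP-D3(BJ)/def2-SVP raises the barrier, counted from the reactant at its lowest located minimum, by 2.5 kcal/mol. Outside that comparison, ωB97M-V/def2-TZVP, which benchmarks usually find more accurate, gives this step a reaction energy of -31.8 kcal/mol on the same geometries.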